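What has to happen in the step `C/[C:3](N)=[C:2](\[C:7](N)=C/N)[NH2:4]>>C[C:3](N)([C-:2]=[NH2+:4])/[C:7](N)=C\N`, and what barrier does it carry?

The bond to be made is C7-C3 and the bond to be broken is C2-C7, with C2-N4 and C2-C3 changing in order in the same step. The steps of its class are taken from two public data sets and computed anew: those in which the same pattern of bonds between the same elements forms, breaks and changes in order.

The reactant is an open chain of five carbons. At one end stands a methyl group, attached to C3. C3 carries an amino group and is double-bonded to C2. C2 carries the amino nitrogen N4 and is joined by a single bond to C7. C7 carries an amino group of its own and is double-bonded to the end carbon of the chain, which bears one hydrogen and a further amino group. Two carbon-carbon double bonds are thus linked through C2-C7. None of C2, C3 and C7 bears a hydrogen.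

In the step, C7 leaves C2 and attaches to C3, taking along its amino group and its double bond to the end carbon. C2-C3 drops to a single bond and C2-N4 rises to a double bond. At the saddle point three of the four labelled atoms, C2, C3 and C7, form a ring, and C2-N4, a bond that changes, lies outside it.

In the product the chain branches at C3, which has four neighbours: the methyl carbon, its amino nitrogen, C2 and C7. C2 now has two neighbours, C3 and N4, and is drawn with a formal negative charge. N4 bears two hydrogens and is drawn with a formal positive charge.

Geometries from B3LYP-D3(BJ)/def2-SVP; on them electronic energies in the gas phase, barriers from the minimum at the reactant end of the path. At M06-2X/def2-TZVP this step's barrier is 56.2 kcal/mol, at ωB97M-V/def2-TZVP 55.3 kcal/mol: a move by -0.9 kcal/mol. Among the 116 steps of its class computed alike the median move is -0.3 kcal/mol; between -1.1 kcal/mol and +0.6 kcal/mol lie eight of ten: this step lies inside that span. Between M06-2X/def2-TZVP and ωB97M-V/def2-TZVP the class's median move is small, -0.3 kcal/mol: on a next step of this class computed alike it is the allowance that counts: 0.9 kcal/mol around the barrier at M06-2X/def2-TZVP with the median added, as in eight of ten or more of these steps. For this step the sum is 55.9 kcal/mol and the barrier at ωB97M-V/def2-TZVP 55.3 kcal/mol: 0.6 kcal/mol apart, within the allowance; taken as it is, the barrier at M06-2X/def2-TZVP misses that at ωB97M-V/def2-TZVP by 0.9 kcal/mol; this step is itself among the 116 steps counted.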